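I start with what sits on the reacting atoms. The step as drawn is `C(C[CH:1]=[CH2:6])C/[CH:7]=[C:4](\C1CC1)[CH:3]=[CH2:5]>>C1C[C@H:1]2[CH2:6][CH2:5][CH:3]=[C:4](C3CC3)[C@H:7]2C1`. C4 carries a cyclopropyl group. C4 is double-bonded to C7 and singly bonded to C3. C3 is double-bonded to C5, a methylene end. C1 and C6 form a terminal alkene, with C6 as its methylene end. Three methylene groups link C1 to C7. Two bonds must form: C7-C1 and C5-C6. C4-C3 rises to a double bond. C7-C4, C3-C5 and C1-C6 each drop to a single bond. The drawn product has a six-membered ring fused to a five-membered ring. The cyclopropyl group stays on its carbon.

The step drawn here, read from left to right, is an intramolecular Diels-Alder reaction.

Now I turn to what one would expect from these structures. The forecaster reasoned that both bonds would form in one concerted event through a single transition state. The forecaster argued that the link would hold C1 and C7 close, so C7-C1 should change before C5-C6. The forecaster thought the cyclopropyl group on C4 would bias the change toward C7-C1. The forecaster reasoned that unactivated partners would push the barrier up and that the intramolecular link would take part of that back. The forecaster expected a strongly exothermic step, so the transition state should come early.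

I commit to following the path now. The setting, unless another is named: electronic energy, B3LYP-D3(BJ)/def2-SVP, the gas phase, with a barrier measured from the minimum at the reactant end of the path. The bond orders are of Wiberg's kind, in the IAO basis and the charges are IAO charges. I watch C7 and C1, then C5 and C6.

The point at 25% of the stretch of the path in which the bonds change has an electronic energy at B3LYP-D3(BJ)/def2-SVP in the gas phase of 15.6 kcal/mol above the minimum at the reactant end of the path, with 2.51 Å for C7-C1 (bond order 0.12), 2.42 Å for C5-C6 (0.16).

Where does the transition state lie? The transition state comes at 44% of the stretch of the path in which the bonds change. The blind forecast that the transition state would be early holds: early or late is judged here by the bond orders: on average the two forming bonds have come 35% of their way at the transition state (early under 40%, late over 60%), which makes it early; the place on the way, in per cent of the stretch, is a second measure.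

Do C7-C1 and C5-C6 change together or one after the other? C7-C1 reaches half of its change at 55% of the stretch of the path in which the bonds change, and C5-C6 reaches half of its change at 50% of that stretch. The blind forecast that C7-C1 would change before C5-C6 along the path stays open: the calculation does not settle it.

Next comes the shape of the path. The forecast that the path would run in one stage holds: the path has a single stage.

How high is the barrier? The calculation finds a 24.9 kcal/mol barrier at ωB97M-V/def2-TZVP//B3LYP-D3(BJ)/def2-SVP in the gas phase, in electronic energy, above the minimum at the reactant end of the path, and beside it a 19.7 kcal/mol barrier at B3LYP-D3(BJ)/def2-SVP in the gas phase, in electronic energy, above the minimum at the reactant end of the path. The blind forecast of 27.0 kcal/mol for the barrier in electronic energy above the minimum at the reactant end of the path at B3LYP-D3(BJ)/def2-SVP in the gas phase was 7.3 kcal/mol too high.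

I look at C7-C1 and C5-C6 once more.

The point at 100% of the stretch of the path in which the bonds change has an electronic energy at B3LYP-D3(BJ)/def2-SVP in the gas phase of 24.3 kcal/mol below the minimum at the reactant end of the path, with 1.71 Å for C7-C1 (bond order 0.91), 1.59 Å for C5-C6 (0.98). At 100% of that stretch the path is not yet at its end: the energy there lies 15.7 kcal/mol above the minimum at the product end of the path. The calculation gives a reaction energy of -40.0 kcal/mol at B3LYP-D3(BJ)/def2-SVP in the gas phase, in electronic energy, between the minima at the two ends of the path.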